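In `COC(=O)[C:3]1=[CH:2][C@H:8]2C[C@@H](OC(C)=O)[C@@H:9]1[O:7][C:1]2=O>>COC(=O)[C:3]1=[CH:9][C@H](OC(C)=O)C[CH:8]=[CH:2]1.O=[C:1]=[O:7]`, a methyl ester group stands on C3 of the reactant, and an acetoxy group stands on the ring carbon bonded to C9. The step drawn here, read from left to right, is a retro-Diels-Alder loss of carbon dioxide from the bicyclic adduct of a 2-pyrone and an alkene. The reactant contains a six-membered carbocycle made up of C3, C2, C8, a methylene carbon, the acetoxy-bearing carbon and C9. C3 and C2 share the one carbon-carbon double bond of that ring: C3 carries the ester group and is bonded to C9, while C2 carries one hydrogen and is bonded to C8. C8 and C9 are the two bridgeheads, each with one hydrogen. A lactone bridge links them: C8 is bonded to the carbonyl carbon C1, and C9 is bonded to the oxygen O7, which is in turn bonded to C1. C1 also bears the exocyclic carbonyl oxygen. Two bonds break, C8-C1 and C9-O7. C1 comes off with O7 and the carbonyl oxygen as carbon dioxide, `O=[C:1]=[O:7]`, and O7-C1 rises to a double bond. In the ring, C8-C2 and C3-C9 each rise to a double bond, and C2-C3 drops to a single bond. The product `COC(=O)[C:3]1=[CH:9][C@H](OC(C)=O)C[CH:8]=[CH:2]1` is a six-membered ring with a conjugated diene, in which C8 and C9 are alkene carbons, each bearing one hydrogen. Gas phase, electronic energies, barriers from the reactant at its lowest located minimum; the geometries come from B3LYP-D3(BJ)/def2-SVP. The barrier of this step: 40.7 kcal/mol at M06-2X/def2-TZVP; 40.1 kcal/mol at ωB97M-V/def2-TZVP; the move, -0.6 kcal/mol. Of its class 244 steps are computed alike: for them that move has a median of -0.5 kcal/mol, and eight of ten lie between -0.7 kcal/mol and -0.2 kcal/mol: this step lies inside that span. The barrier at ωB97M-V/def2-TZVP of a next step computed alike is estimated by its barrier at M06-2X/def2-TZVP with the class's median added, give or take 0.3 kcal/mol: it held in eight of ten or more of these steps. This step's own barriers, 40.7 kcal/mol at M06-2X/def2-TZVP and 40.1 kcal/mol at ωB97M-V/def2-TZVP, differ by 0.6 kcal/mol; the class's median added gives a sum of 40.2 kcal/mol, 0.1 kcal/mol away: within the allowance. The 244 steps counted include this step.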